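In `CO[B:3](OC)[CH2:1][CH:8]=[CH2:2].CC[CH:5]=[O:9]>>CC[C@H:5]([CH2:2][CH:8]=[CH2:1])[O:9][B:3](OC)OC`, the boron atom B3 of dimethyl allylboronate carries two methoxy groups and the methylene carbon C1; C1 is bonded to C8, and C8 is double-bonded to the terminal methylene carbon C2. In propanal, the carbonyl carbon C5 carries an ethyl group and one hydrogen and is double-bonded to O9. The step drawn here, read from left to right, is an allylboration of an aldehyde. Two bonds form: C2-C5 links the terminal alkene carbon of the boron compound to the carbonyl carbon, and B3-O9 links boron to the carbonyl oxygen. One bond breaks: C1-B3. Along the allyl chain, C2-C8 drops to a single bond and C8-C1 rises to a double bond. O9-C5 drops to a single bond. At the saddle point the reacting atoms form a ring of six atoms, in a boat shape. In the product, C5 bears the ethyl group, one hydrogen, O9 and the allyl chain attached through C2, C1 is now a terminal alkene carbon, and B3 bears O9 and the two methoxy groups. The two barriers are taken from the separated molecules; one level serves throughout, B3LYP-D3(BJ)/def2-SVP in the gas phase, for geometries and harmonic frequencies too; in this class two molecules meet at the saddle point. The zero-point energy is the vibrational energy left at absolute zero; the saddle point's share less the starting point's is added to the electronic barrier. +1.9 kcal/mol: that is the correction of this step, whose barrier is 7.0 kcal/mol in electronic energy and 8.9 kcal/mol with zero-point energy. +1.9 kcal/mol is the median correction over 56 of the class's steps, and +1.4 kcal/mol to +2.4 kcal/mol holds four in five of them; the step told here lies inside that range. On a further step of the class add 1.9 kcal/mol to the electronic barrier and keep a margin of 0.5 kcal/mol: that held in at least four of five counted steps. On this step the rule predicts 8.9 kcal/mol, the calculation finds 8.9 kcal/mol, 0.0 kcal/mol away, inside the margin.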